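`C[C:5]1=[CH:7][S:4][C@H:2]1c1ccccn1`

S4-C2 is the one bond that has to break in `C[C:5]1=[CH:7][S:4][C@H:2]1c1ccccn1>>C/[C:5]([CH:7]=[S:4])=[CH:2]\c1ccccn1`, and no new bond has to be made. The remaining changes are changes of bond type within the same skeleton of atoms. S4-C7 rises to a double bond. C5-C2 rises to a double bond. C7-C5 drops to a single bond.

The reactant `C[C:5]1=[CH:7][S:4][C@H:2]1c1ccccn1` holds a four-membered ring. Its atoms, taken in order round the ring, are S4, C7, C5 and C2. C5 carries the methyl group, C7 a hydrogen, and C2 a hydrogen and the pyridyl group; C2 is also the stereocentre of the drawing. In the product `C/[C:5]([CH:7]=[S:4])=[CH:2]\c1ccccn1` the ring is open: the chain runs from S4 through C7 and C5 to C2, with the methyl group still on C5 and the pyridyl group still on C2. S4 is now a terminal atom, and C5-C2 is drawn with a defined double-bond geometry.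

As drawn, from left to right, this step is a four-electron ring opening of a 2H-thiete.

The drawing fixes the two ends and says nothing on the way between them. It leaves open how high the barrier stands, where the transition state lies on the path, and how far S4-C2 has changed at that transition state. Those are matters for the calculation, and two conventions apply to what it reports. The setting, unless another is named: electronic energy, B3LYP-D3(BJ)/def2-SVP, the gas phase, with a barrier measured from the minimum at the reactant end of the path. Bond orders are Wiberg bond orders in the IAO basis and charges are IAO charges. The path has a single stage.

Where does the transition state lie on that path? 52% of the stretch of the path in which the bonds change lies before the transition state. How high is the barrier to reach it? The calculation gives a barrier that comes to 18.6 kcal/mol in electronic energy above the minimum at the reactant end of the path at B3LYP-D3(BJ)/def2-SVP in the gas phase, and next to it stands a barrier that comes to 26.4 kcal/mol in electronic energy above the minimum at the reactant end of the path at ωB97M-V/def2-TZVP//B3LYP-D3(BJ)/def2-SVP in the gas phase. How far has the breaking bond S4-C2 changed at the transition state? At the transition state the breaking bond stands at 50% of its change in bond order; under 40% counts as early and over 60% as late, so it is central; the per cent of the stretch measures something else, the place on the way. At which place on the stretch does S4-C2 arrive at the middle of its change? S4-C2 reaches half of its change at 53% of the stretch of the path in which the bonds change.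

The bond to watch on the path is S4-C2, between the sulfur S4 and the ring carbon C2. 51% into the stretch of the path in which the bonds change, the electronic energy at B3LYP-D3(BJ)/def2-SVP in the gas phase stands at 18.6 kcal/mol above the minimum at the reactant end of the path; S4-C2 is 2.46 Å long (bond order 0.56). The same bond, S4-C2, is the one to read at the next point. 98% into that stretch the energy stands at 8.8 kcal/mol; S4-C2 is 2.80 Å long (bond order 0.18). From the point at 98% of that stretch the energy has 18.6 kcal/mol yet to fall to the minimum at the product end of the path. The calculation gives the step a reaction energy that comes to -9.8 kcal/mol in electronic energy between the minima at the two ends of the path at B3LYP-D3(BJ)/def2-SVP in the gas phase. With the geometries unchanged, a better level, ωB97M-V/def2-TZVP, gives this step a reaction energy of -1.8 kcal/mol.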